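A: Start with the reactant as drawn, `C=[C:3]([OH:2])[CH:9](N)[C:1](=O)O`. C3 carries the hydroxyl oxygen O2 and a terminal methylene group. Its neighbour C9 carries the amino group, one hydrogen and the carboxyl carbon C1.

B: And the products?

A: They are `C=[C:3]=[CH:9]N` and `O=[C:1](O)[OH:2]`. O2 ends up on C1, so C1-O2 forms. C9-C1 breaks and C3-O2 breaks. C9-C3 rises to a double bond. The four reacting atoms C1, C9, C3 and O2 make a ring of four atoms at the transition state.

B: What would one say from the structures alone?

A: A forecaster who saw only the structures reasoned that a four-centre rearrangement has poor overlap, so the barrier should be that of a thermal gas-phase fragmentation. The forecaster thought the amino group and the hydroxyl group on C1 could give some help, but it reasoned that neither would bring the barrier down much.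

B: And the sequence?

A: The forecaster argued that O2 would become a good leaving group only once it bonds to C1. It reasoned, therefore, that C9-C1 should loosen first with C1-O2 forming alongside, and that C3-O2 would give way only at the end. From that the forecaster inferred a path in two stages, a migration and then a release of C3. The forecaster pictured the carboxyl transfer as advanced at the transition state, which it expected to lie late.

B: Then follow the path. Conventions first.

A: On the energies, what follows is electronic energy at B3LYP-D3(BJ)/def2-SVP in the gas phase wherever nothing else is named, with each barrier counted from the minimum at the reactant end of the path. On the bonds, by bond order is meant the Wiberg bond order in the IAO basis, by charge the IAO charge.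

B: Where do the three bonds of the ring stand at the start of the stretch?

A: Look at the distance from O2 to the carboxyl carbon: 2% into the stretch of the path in which the bonds change, the electronic energy at B3LYP-D3(BJ)/def2-SVP in the gas phase stands at 23.0 kcal/mol above the minimum at the reactant end of the path; C1-O2 is 2.10 Å long (bond order 0.09), C9-C1 is 1.55 Å long (0.90), C3-O2 is 1.40 Å long (0.98).

B: Next I want the top of the path.

A: The calculation finds an 83.1 kcal/mol barrier in electronic energy above the minimum at the reactant end of the path at B3LYP-D3(BJ)/def2-SVP in the gas phase. On the same geometry the second level gives an 84.0 kcal/mol barrier in electronic energy above the minimum at the reactant end of the path at ωB97M-V/def2-TZVP//B3LYP-D3(BJ)/def2-SVP in the gas phase.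

B: How does that sit with the number proposed beforehand?

A: The blind forecast of 55.0 kcal/mol for the barrier in electronic energy above the minimum at the reactant end of the path at B3LYP-D3(BJ)/def2-SVP in the gas phase came out 28.1 kcal/mol too low.

B: Where on the stretch is that top?

A: In the calculation, the transition state comes at 59% of the stretch of the path in which the bonds change. As to its character, the blind forecast that the transition state would be late does not hold: judged by how far the bond changes have come, the transition state is central.

B: Now the two oxygen bonds against the carbon-carbon bond.

A: Along the path C1-O2 and C3-O2 change together. For the carbon-carbon bond, C9-C1 is half changed at 65% of the stretch of the path in which the bonds change.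

B: The sequence, then.

A: The blind forecast that C9-C1 would change before C3-O2 along the path does not hold: along the path C3-O2 changes before C9-C1.

B: Does anything divide the path?

A: On its shape: the forecast that the path would run in two stages does not hold: the path runs in one stage.

B: One look past the top, at what still ties the two fragments.

A: Watch C9-C1 and C3-O2 there: 76% into the stretch of the path in which the bonds change, the electronic energy at B3LYP-D3(BJ)/def2-SVP in the gas phase stands at 73.2 kcal/mol above the minimum at the reactant end of the path; C1-O2 is 1.44 Å long (bond order 0.86), C9-C1 is 1.99 Å long (0.28), C3-O2 is 2.15 Å long (0.08).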